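`FC(F)(F)[C:6]#[C:8][CH2:4][B:3]1OCCO1.C[CH:9]=[O:7]`

Two bonds have to be made, C6-C9 and B3-O7, and one has to be broken, C4-B3, in the step `FC(F)(F)[C:6]#[C:8][CH2:4][B:3]1OCCO1.C[CH:9]=[O:7]>>C[C@H:9]([C:6](C(F)(F)F)=[C:8]=[CH2:4])[O:7][B:3]1OCCO1`. As drawn, from left to right, this step is a propargylboration of an aldehyde, in which the far end of the triple bond takes the carbonyl carbon over a ring of six. Leave the name aside and read the atoms. In `FC(F)(F)[C:6]#[C:8][CH2:4][B:3]1OCCO1` B3 belongs to a five-membered ring with two oxygens and is bonded to the methylene carbon C4. C4 is joined to C8, and C8 is triple-bonded to C6, which carries the trifluoromethyl group. In `C[CH:9]=[O:7]` the carbonyl carbon C9 is double-bonded to O7 and bears a methyl group. The drawn product `C[C@H:9]([C:6](C(F)(F)F)=[C:8]=[CH2:4])[O:7][B:3]1OCCO1` has O7 on both B3 and C9, C9 on C6, and double bonds from C6 to C8 and from C8 to C4. The five-membered ring around boron is drawn unchanged. As drawn, O7-C9 drops to a single bond, C6-C8 drops to a double bond and C8-C4 rises to a double bond.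

The drawing says what changes; it leaves open when, and at what cost in energy. For those answers the calculation has to be questioned. The setting, unless another is named: electronic energy, B3LYP-D3(BJ)/def2-SVP, the gas phase, with a barrier measured from the complex of the two partners. The charges are IAO charges and the bond orders are of Wiberg's kind, in the IAO basis.

Take the oxygen O7 and the boron B3: how close do they stand on the way up, and what of C6-C9 and C4-B3 meanwhile? 51% of the way along the stretch of the path in which the bonds change, the electronic energy at B3LYP-D3(BJ)/def2-SVP in the gas phase lies 9.4 kcal/mol above the complex of the two partners; C6-C9 measures 2.55 Å (bond order 0.10), B3-O7 measures 1.60 Å (0.61), C4-B3 measures 1.68 Å (0.75).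

Do the three bonds change together, or one after the other? Along the path B3-O7 changes before C6-C9, and along the path B3-O7 changes before C4-B3. And C6-C9 against C4-B3? Along the path C4-B3 and C6-C9 change together. The path runs in one stage.

Where, then, does the transition state lie? The transition state comes at 66% of the stretch of the path in which the bonds change. How high is it? The climb comes out as a barrier of 11.8 kcal/mol above the complex of the two partners, in electronic energy at B3LYP-D3(BJ)/def2-SVP in the gas phase. Beside it stands a barrier of 13.7 kcal/mol above the complex of the two partners, in electronic energy at ωB97M-V/def2-TZVP//B3LYP-D3(BJ)/def2-SVP in the gas phase.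

Is B3-O7 really ahead of both other bonds at that saddle point? At the transition state, C6-C9 is less advanced than B3-O7, and B3-O7 is further along than C4-B3 at the transition state. And where does the transition state stand by its bond orders? Early or late is judged here by the bond orders: on average the three forming and breaking bonds have come 43% of their way at the transition state (early under 40%, late over 60%), which makes it central; the place on the way, in per cent of the stretch, is a second measure.

Once the transition state is passed, what has become of C4-B3, the bond that has to break, and of the two new bonds? 74% of the way along the stretch of the path in which the bonds change, the electronic energy at B3LYP-D3(BJ)/def2-SVP in the gas phase lies 9.8 kcal/mol above the complex of the two partners; C6-C9 measures 2.04 Å (bond order 0.49), B3-O7 measures 1.46 Å (0.85), C4-B3 measures 1.91 Å (0.43). The point at 74% of that stretch is not the path's end: its energy stands 45.4 kcal/mol above the minimum at the product end of the path. The calculation gives a -35.6 kcal/mol reaction energy between the minima at the two ends of the path, in electronic energy at B3LYP-D3(BJ)/def2-SVP in the gas phase.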